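Question: which bonds change when `C#CC(O)(O)C(N)C=O` rearranges to `C#CC(O)C(N)C(=O)O`, what does the saddle point look like, and how high is the barrier?

The answer begins with the drawn structures, written with labels as `C#[C:1][C:8](O)(C(N)[CH:7]=[O:4])[OH:3]>>C#[C:1][CH:7](C(N)[C:8](O)=[O:3])[OH:4]`. In the reactant C8 carries four groups: the ethynyl group through C1, two hydroxyl groups, and the carbon that bears the amino group. One of the two hydroxyl groups is O3 with its hydrogen H3. The amino-bearing carbon carries on its other side the aldehyde group, made of C7 and O4. In the product the ethynyl group stands on C7, O4 carries the former H3 as a hydroxyl group, and C8 is the carbon of a carboxylic acid group.

Four bonds must therefore be made or given up. C8-C1 breaks and O3-H3 breaks. C7-C1 forms and O4-H3 forms. Beside these, C7-O4 drops to a single bond and C8-O3 rises to a double bond. The reacting atoms C1, C8, O3, H3, O4 and C7 make up a ring of six atoms at the transition state. The amino-bearing carbon is no member of that ring; it ties C8 to C7 from outside.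

What would one expect from the structures alone? The forecaster reasoned that turning the diol carbon into an acid carbon should release energy and should bring the barrier down somewhat. It thought that giving up a carbon-carbon single bond in a neutral molecule would nevertheless be costly. The forecaster argued that the ethynyl group should be a mobile migrating group, able to bridge the two carbons and to carry partial negative charge. It reasoned that the second hydroxyl group on C8 would help the ethynyl group to depart. For the geometry, the forecaster assumed that a proton should shift easily between two oxygens, so that H3 would stand close to O4 at the saddle point. The new carbon-carbon bond was expected to be stiff to make and still long there. The forecaster concluded that the proton transfer would be further along than the carbon migration.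

Now the saddle point itself. The calculation gives lengths of 2.25 Å for C8-C1 and 1.07 Å for O3-H3 and 2.14 Å for C7-C1 and 1.45 Å for O4-H3 at the transition state. On the new carbon-carbon contact: the forecast of 2.20 Å for C7-C1 came out 0.06 Å too long, which counts as a hit. On the new contact of the proton: the forecast of 1.20 Å for O4-H3 came out 0.25 Å too short.

How far has each bond come? Here by bond order is meant the Wiberg bond order in the IAO basis, by charge the IAO charge, at B3LYP-D3(BJ)/def2-SVP on the data set's geometries. For the two breaking bonds the calculation finds that C8-C1 has made 73% of its change in bond order at the transition state, and O3-H3 has made 29% of its change in bond order. For the two forming bonds, C7-C1 has made 34% of its change in bond order, and O4-H3 has made 27% of its change in bond order. With the breaking and forming bonds taken together, the forecast that the proton transfer would be further along than the carbon migration did not hold. On the two breaking bonds: at the transition state, O3-H3 is less advanced than C8-C1. On the two bonds to the migrating carbon: at the transition state, C8-C1 is further along than C7-C1. On the two bonds to the proton: at the transition state, O3-H3 and O4-H3 are about equally far along. On the two forming bonds: the blind forecast that O4-H3 would be further along than C7-C1 at the transition state has the numbers leaning against it: they put C7-C1 ahead, though not by enough on every measure for a firm call.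

Where does the charge sit while the ethynyl group stands between its two carbons? The calculation gives a charge of -0.34 e on C1 at the transition state and a charge of 0.53 e on C8. As for the position of the saddle point between the two sides, on average the four forming and breaking bonds stand at 41% of their change in bond order, and this is a central transition state.

Only the energies remain. In what follows, energies are given in electronic energy at B3LYP-D3/TZVP in the gas phase, unless something else is named, and a barrier is counted from the reactant as the data set optimised it on its own. The RGD1 data set gives the energies, at B3LYP-D3/TZVP; ours, on the set's geometries, are the bond orders and charges, at B3LYP-D3(BJ)/def2-SVP; the set assigned the saddle point to this reaction with a trained classifier, and it reports no path followed from it at a DFT level. The data set lists this step in the opposite direction: the side told here as the reactant is the one that it lists as the product, and the barrier told here is counted from the data set's own energies of the saddle point and of that side. The calculation gives a 46.6 kcal/mol barrier in electronic energy at B3LYP-D3/TZVP in the gas phase (above the reactant as the data set optimised it on its own). On the height of this climb: the blind forecast of 41.0 kcal/mol for the barrier in electronic energy at B3LYP-D3/TZVP in the gas phase (above the reactant as the data set optimised it on its own) came out 5.6 kcal/mol too low. Setting the two sides against each other, the calculation gives a -18.0 kcal/mol reaction energy in electronic energy at B3LYP-D3/TZVP in the gas phase (between the molecules of the two sides, each as the data set optimised it on its own). For the way back it gives a reverse barrier of 64.6 kcal/mol in electronic energy at B3LYP-D3/TZVP in the gas phase (above the product as the data set optimised it on its own).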